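Let us begin with what the forecaster could see: the two structures, the bonds that change and the question asked. It could see no number of the calculation, and neither may we for the moment. So we put the step on the board and read it slowly, as anyone at this whiteboard would.

`c1ccc([N+:6](=[CH2:3])[O-:9])cc1.C/[CH:7]=[CH:2]\C(F)(F)F>>C[C@@H:7]1[CH2:3][N:6](c2ccccc2)[O:9][C@@H:2]1C(F)(F)F`

As drawn, from left to right, this step is a 1,3-dipolar cycloaddition of a nitrone to an alkene.

Partner A is `[CH2:3]=[N+:6]([O-:9])c1ccccc1`, which bears C3, N6 and O9, and partner B is `C/[CH:7]=[CH:2]\C(F)(F)F`, which bears C2 and C7.

What does the drawing give us? In partner A, C3 is a methylene end, joined by a double bond to N6. N6 also bears a phenyl group and O9, and the formal charges are positive on N6 and negative on O9. In partner B, C7 and C2 share a double bond, with a methyl group on C7 and a trifluoromethyl group on C2, and these two groups stand cis. Two bonds form, C3-C7 and O9-C2. C3-N6 drops to a single bond, and C7-C2 drops to a single bond. The product ring has five members: C3, N6, O9, C2 and C7. The phenyl group stays on N6, and the methyl and trifluoromethyl groups stay where they were.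

Now we retell the reasoning that went from these structures to a forecast. The forecaster reasoned that bringing two molecules together would cost them translational and rotational freedom. It assumed that reorganizing the dipole would add a further cost. The forecaster concluded that these costs would fix the height of the barrier. On the forming bonds, the forecaster expected C3-C7 to be the shorter. It reasoned that the trifluoromethyl group on C2 would hinder close approach, so O9-C2 should stay the longer. The forecaster judged that both bonds would be neither very long nor near their final lengths, and it concluded that the transition state should be central.

Energies come next, and unless something else is named, an energy here is a free energy (harmonic, 1 M) at ωB97M-V/def2-TZVP on geometries from B3LYP-D3(BJ)/def2-SVP in the gas phase and a barrier is counted from the separated molecules. The path computed for this step runs through the endo saddle point, though the exo one is lower in energy. How high is the climb? We split it into what each partner pays and what the pair gets back. The 10.9 kcal/mol of electronic energy to distort partner A, the 9.1 kcal/mol of electronic energy to distort partner B and the electronic interaction energy of -17.6 kcal/mol between them add up to the barrier of 2.4 kcal/mol in electronic energy above the separated molecules at B3LYP-D3(BJ)/def2-SVP in the gas phase. The figure we are after is of another kind, so we turn to it now. In the calculation the climb comes out as a 23.3 kcal/mol barrier in free energy (harmonic, 1 M) above the separated molecules at ωB97M-V/def2-TZVP//B3LYP-D3(BJ)/def2-SVP in the gas phase. The blind forecast of 28.0 kcal/mol for the barrier in free energy (harmonic, 1 M) above the separated molecules at ωB97M-V/def2-TZVP//B3LYP-D3(BJ)/def2-SVP in the gas phase came out 4.7 kcal/mol too high. For the step as a whole, the calculation has a reaction energy that comes to -21.4 kcal/mol in free energy (harmonic, 1 M) between the separate, relaxed molecules of the two sides at ωB97M-V/def2-TZVP//B3LYP-D3(BJ)/def2-SVP in the gas phase.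

Two pairings of frontier orbitals are open to these molecules, and we can compare them. The gap from the HOMO of partner A to the LUMO of partner B at B3LYP-D3(BJ)/def2-SVP, 5.5 eV, is smaller than the gap from the HOMO of partner B to the LUMO of partner A at B3LYP-D3(BJ)/def2-SVP, 6.2 eV.

Let us draw the saddle point itself. The optimised structure has a single imaginary frequency of 352i cm-1, and the path runs in one stage. Within that mode, C3-C7 makes up 70% of the stretching of the two forming bonds in the imaginary mode, and O9-C2 makes up 30% of the stretching of the two forming bonds in the imaginary mode. Take the carbon-carbon contact: the calculation places a C3-C7 distance of 2.14 Å at the transition state. The forecast of 2.20 Å for C3-C7 came out 0.06 Å too long, which counts as a hit. On the oxygen side we read an O9-C2 distance of 2.20 Å. The forecast of 2.30 Å for O9-C2 came out 0.10 Å too long, which counts as a hit. At the other end of the path stand a C3-C7 distance of 1.54 Å at the product end of the path and an O9-C2 distance of 1.43 Å.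

What about the electrons? The bond orders are of Wiberg's kind, in the IAO basis and the charges are IAO charges, at B3LYP-D3(BJ)/def2-SVP. Between the two molecules, partner A has given up 0.03 e of charge at the transition state, and partner B has taken up 0.03 e of charge at the transition state.

How far have the bonds come? The new contacts show a C3-C7 bond order of 0.40 at the transition state and an O9-C2 bond order of 0.29. Beside them we write a C3-N6 bond order of 1.33, a C7-C2 bond order of 1.50 and an N6-O9 bond order of 1.24. On the scale from reactants to product, C3-C7 has made 40% of its change in bond order, and O9-C2 has made 29% of its change in bond order. On average the two forming bonds stand at 35% of their change in bond order. The calculation also assigns a synchronicity of 0.84 at the transition state. The blind forecast that the transition state would be central does not hold: the transition state is early.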